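`CCC(=O)[C:1]#[N+:4][S-:9].COC(=O)[C:5]#[C:2]C(F)(F)F`

Two bonds have to be made, C1-C2 and S9-C5, and both are read off the reaction as drawn: `CCC(=O)[C:1]#[N+:4][S-:9].COC(=O)[C:5]#[C:2]C(F)(F)F>>CCC(=O)[c:1]1[n:4][s:9][c:5](C(=O)OC)[c:2]1C(F)(F)F`. As drawn, from left to right, this step is a 1,3-dipolar cycloaddition of a nitrile sulfide to an alkyne. The left side holds two molecules. One is the nitrile sulfide, whose chain runs from C1 through N4 to S9: C1 is triply bonded to N4, N4 carries a formal positive charge, and S9, the terminal atom, carries a formal negative charge. C1 bears a propanoyl group, attached through its carbonyl carbon. The other molecule is an alkyne with different groups at its two ends, C5 being triply bonded to C2. C5 bears a methyl ester group, attached through its carbonyl carbon, and C2 bears a trifluoromethyl group. The right side holds one molecule, an isothiazole: a five-membered ring of C1, N4, S9, C5 and C2, drawn with no formal charges. The new bond C1-C2 joins the nitrile carbon to the alkyne carbon that bears the trifluoromethyl group, and the new bond S9-C5 joins the sulfur to the alkyne carbon that bears the ester. No bond breaks in the drawing. C1-N4 and C2-C5, triple bonds on the left, are drawn as ring bonds on the right. S9 has one neighbour on the left and two on the right, N4 and C5. Each of C1, C2 and C5 has two neighbours on the left and three on the right. All energies are electronic energies in the gas phase; a reaction energy is the difference between the separate, relaxed molecules of the two sides; both levels are run on one set of geometries, from B3LYP-D3(BJ)/def2-SVP. The reaction energy of this step is -87.1 kcal/mol at B3LYP-D3(BJ)/def2-SVP, -82.7 kcal/mol at B3LYP-D3(BJ)/def2-TZVP; the shift is +4.4 kcal/mol. In this class, with 396 steps counted, shifts run from +1.8 kcal/mol to +4.3 kcal/mol in eight cases of ten, with a median of +3.0 kcal/mol; among those counted, this step lies over that span. With a further step of this class in hand, its reaction energy at B3LYP-D3(BJ)/def2-SVP plus 3.0 kcal/mol stands for the one at B3LYP-D3(BJ)/def2-TZVP, allowing 1.3 kcal/mol, as far as that span reaches from the median; that margin is on the change of level alone. For this step the rule yields -87.1 kcal/mol plus 3.0 kcal/mol, that is -84.1 kcal/mol; at B3LYP-D3(BJ)/def2-TZVP the calculation gives -82.7 kcal/mol; 1.4 kcal/mol apart, outside the margin. On the same geometries the more reliable ωB97M-V/def2-TZVP gives this step a reaction energy of -95.4 kcal/mol.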